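Take the step as drawn, `CC[S:8](=O)CC.C1CC1[C:7](=[O:4])[O:6][OH:9]>>CC[S:8](=O)(CC)=[O:9].C1CC1[C:7]([OH:4])=[O:6]`, and name its bonds. S8-O9 forms and H9-O4 forms, while O9-H9 breaks and O9-O6 breaks. What does that do to the atoms? Sulfur S8 carries two ethyl groups and one oxygen on the left, and on the right it carries O9 as well. Hydrogen H9 leaves O9 and ends up on O4. At carbon C7 the drawing exchanges the roles of the two oxygens: C7-O4 drops to a single bond, and O6-C7 rises to a double bond. The three-membered carbon ring is drawn alike on both sides.

As drawn, from left to right, this step is an oxidation of a sulfoxide to a sulfone by a peracid. The barrier is computed for the neutral sulfoxide and the neutral peracid in the gas phase, so it gives no rate, and this step alone does not show how a sulfoxide compares with its sulfide.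

So what do you want to know about this step? How high is its barrier? And when somebody quotes that barrier, which number do they mean? One saddle point can carry several numbers, all correct. Does the kind of energy move the barrier? Does the level of theory move it?

Start with the convention: energies are given in electronic energy at ωB97M-V/def2-TZVP//B3LYP-D3(BJ)/def2-SVP in the gas phase and a barrier is counted from the separated molecules, unless something else is named. On that footing the calculation finds a barrier that comes to 16.5 kcal/mol in electronic energy above the separated molecules at ωB97M-V/def2-TZVP//B3LYP-D3(BJ)/def2-SVP in the gas phase.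

Now go through the kinds of energy, one at a time. Zero-point energy is the vibrational energy that a molecule keeps even in its lowest state. With that term included, the step has a barrier that comes to 16.6 kcal/mol in electronic energy with zero-point energy above the separated molecules at ωB97M-V/def2-TZVP//B3LYP-D3(BJ)/def2-SVP in the gas phase. Enthalpy comes next, and with it you meet a barrier that comes to 16.7 kcal/mol in enthalpy above the separated molecules at ωB97M-V/def2-TZVP//B3LYP-D3(BJ)/def2-SVP in the gas phase. What about free energy? The harmonic treatment gives a barrier that comes to 28.3 kcal/mol in free energy (harmonic, 1 atm) above the separated molecules at ωB97M-V/def2-TZVP//B3LYP-D3(BJ)/def2-SVP in the gas phase. Seen from the level of the geometry, at B3LYP-D3(BJ)/def2-SVP in the gas phase, free energy (harmonic, 1 atm) in place of electronic energy raises the barrier, counted from the separated molecules, by 11.8 kcal/mol. Treat the low modes after Grimme, and you arrive at a barrier that comes to 29.7 kcal/mol in free energy (low modes after Grimme, 1 atm) above the separated molecules at ωB97M-V/def2-TZVP//B3LYP-D3(BJ)/def2-SVP in the gas phase. What does the standard state do? The harmonic treatment now gives a barrier that comes to 26.4 kcal/mol in free energy (harmonic, 1 M) above the separated molecules at ωB97M-V/def2-TZVP//B3LYP-D3(BJ)/def2-SVP in the gas phase. With the low modes after Grimme, the same question brings a barrier that comes to 27.8 kcal/mol in free energy (low modes after Grimme, 1 M) above the separated molecules at ωB97M-V/def2-TZVP//B3LYP-D3(BJ)/def2-SVP in the gas phase.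

Now hold the geometries fixed and ask what other levels make of them. What does each one give? With the saddle point and the minima on both sides kept as optimised at B3LYP-D3(BJ)/def2-SVP, the barrier in electronic energy above the separated molecules in the gas phase comes to 4.2 kcal/mol at B3LYP-D3(BJ)/def2-SVP, 9.3 kcal/mol at PBE0-D3(BJ)/def2-TZVP, 15.7 kcal/mol at ωB97X-D/def2-TZVP and 16.5 kcal/mol at ωB97M-V/def2-TZVP. Take the geometry's own level as the yardstick for the shifts. With B3LYP-D3(BJ)/def2-SVP as the reference, PBE0-D3(BJ)/def2-TZVP//B3LYP-D3(BJ)/def2-SVP gives a barrier, counted from the separated molecules, that is 5.1 kcal/mol higher, in electronic energy in the gas phase. With B3LYP-D3(BJ)/def2-SVP as the reference, ωB97X-D/def2-TZVP//B3LYP-D3(BJ)/def2-SVP gives a barrier, counted from the separated molecules, that is 11.5 kcal/mol higher, in electronic energy in the gas phase.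

Where does the step lead? The path closes on a -65.0 kcal/mol reaction energy in electronic energy between the minima at the two ends of the path at B3LYP-D3(BJ)/def2-SVP in the gas phase. The step has a -78.8 kcal/mol reaction energy in electronic energy between the minima at the two ends of the path at ωB97M-V/def2-TZVP//B3LYP-D3(BJ)/def2-SVP in the gas phase.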